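In the reaction `N#C[C:9]1(C#N)[CH2:8][N:6]1c1ccc(-c2cc(F)cc(F)c2)cc1>>N#C[C-:9](C#N)[N+:6](c1ccc(-c2cc(F)cc(F)c2)cc1)=[CH2:8]`, two cyano groups sit on C9, two hydrogens sit on C8, and a substituted phenyl ring sits on N6. The step drawn here, read from left to right, is a ring opening of an aziridine to an azomethine ylide. The reactant `N#C[C:9]1(C#N)[CH2:8][N:6]1c1ccc(-c2cc(F)cc(F)c2)cc1` holds a three-membered ring of one nitrogen and two carbons. Its nitrogen, N6, is bonded to both ring carbons and to the phenyl ring, and it carries no formal charge. C8 is the methylene carbon of the ring, bonded to N6, C9 and its two hydrogens. C9 bears no hydrogen: its four bonds run to N6, to C8 and to the carbon atoms of the two cyano groups. The phenyl ring on N6 carries a second phenyl ring at the position para to the nitrogen, and that second ring has two fluorine atoms, each meta to the bond between the two rings. This part of the molecule and both cyano groups are drawn alike on the two sides of the arrow. Reactant and product have the same atoms, and nothing enters or leaves. C9-C8 breaks, which opens the ring. N6-C8 rises to a double bond. The third ring bond, from the nitrogen to the carbon with the cyano groups, is drawn single on both sides. In the product `[CH2:8]=[N+:6](c1ccc(-c2cc(F)cc(F)c2)cc1)[C-:9](C#N)C#N`, N6 bears a formal positive charge and a double bond to the methylene end C8, while C9 bears a formal negative charge and keeps its two cyano groups, and the molecule as a whole is neutral. Barriers from the reactant at its lowest located minimum, in electronic energy, in the gas phase, on geometries optimised at B3LYP-D3(BJ)/def2-SVP. +0.5 kcal/mol: by so much this step's barrier moves from B3LYP-D3(BJ)/def2-SVP, 24.5 kcal/mol, to B3LYP-D3(BJ)/def2-TZVP, 25.0 kcal/mol. Over 57 steps of the class, computed alike, that change has a median of +0.6 kcal/mol; its middle eight tenths run from 0.0 kcal/mol to +0.6 kcal/mol: this step lies inside that span. The barrier at B3LYP-D3(BJ)/def2-SVP with the class's median added came within 0.6 kcal/mol of the barrier at B3LYP-D3(BJ)/def2-TZVP in eight of ten or more of these steps: allow for as much on a next step of the class. This step's own sum, 25.1 kcal/mol, misses its barrier at B3LYP-D3(BJ)/def2-TZVP by 0.1 kcal/mol: within the allowance. This step's barrier is better taken from ωB97M-V/def2-TZVP, which on the same geometries gives 32.6 kcal/mol.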